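`O=S(=O)(c1ccccc1)[CH:9]=[N+:7]=[N-:3].FC(F)[C:8]#[CH:4]>>O=S(=O)(c1ccccc1)[C@@H:9]1[N:7]=[N:3][CH:4]=[C:8]1C(F)F`

`O=S(=O)(c1ccccc1)[CH:9]=[N+:7]=[N-:3].N#CC[C:8]#[CH:4]>>N#CC[C:8]1=[CH:4][N:3]=[N:7][C@H:9]1S(=O)(=O)c1ccccc1`

The two reactions drawn here belong to one class: read from left to right, each is a 1,3-dipolar cycloaddition of a diazo compound to an alkyne.

The difluoromethyl member and the cyanomethyl member differ in one group, the substituent on C8 of the alkyne. In the difluoromethyl member this group is a carbon bearing two fluorine atoms and one hydrogen; in the cyanomethyl member it is a methylene carbon bonded to a cyano group. Both members share the diazo compound, phenylsulfonyl diazomethane. Its chain runs C9, N7, N3: C9 carries one hydrogen and the phenylsulfonyl group, bonded through sulfur; N7 bears the formal positive charge and the terminal N3 the formal negative charge. The alkyne has a hydrogen on its terminal carbon, C4. In both members two new bonds form, C9-C8 and N3-C4, and these join the ends of the diazo chain to the two alkyne carbons. C9-N7 drops to a single bond, and C8-C4 drops to a double bond. The varied group stands directly on C8, an atom that gains a bond, and none of its own bonds is drawn as changing. Each product is a neutral five-membered ring of C9, N7, N3, C4 and C8. In this ring, a double bond joins N3 and N7 and another joins C4 and C8. C9 carries the phenylsulfonyl group and one hydrogen, C4 its hydrogen, and C8 the varied group.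

Electronic energy and the level B3LYP-D3(BJ)/def2-SVP hold for every barrier here; the geometries come from the gas phase for both media; no lower barrier is named where the two lie within 1.0 kcal/mol; for either member a barrier is the height above the separated molecules.

For the difluoromethyl member the barrier in the gas phase is 8.0 kcal/mol, for the cyanomethyl member it is 9.0 kcal/mol; with 1.0 kcal/mol between the two, the barriers are too close to call.

The difluoromethyl member comes to a barrier of 10.6 kcal/mol in a conductor-like polarizable continuum model of acetonitrile, the cyanomethyl member to one of 12.6 kcal/mol: the two lie 2.0 kcal/mol apart, and the difluoromethyl member has the lower barrier.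

Set against the gas phase, the conductor-like model of acetonitrile moves the difluoromethyl member's barrier by +2.6 kcal/mol and the cyanomethyl member's by +3.6 kcal/mol; taken as the cyanomethyl member's barrier less the difluoromethyl member's, the gap is +1.0 kcal/mol in the gas phase and +2.0 kcal/mol in the conductor-like model of acetonitrile, a move of 1.0 kcal/mol.

With 326 pairs of 312 reactions of this class counted, the sizes of the moves have these medians: 1.5 kcal/mol for a barrier, 0.6 kcal/mol for a gap; for eight of ten gaps the move is 1.4 kcal/mol or less; the order that is called in the gas phase, in 225 pairs, stands in the conductor-like model of acetonitrile in 203, is turned round in 1 and is too close to call in 21; this pair is among those counted.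

As for a further pair of this class, what the gap is in the gas phase serves as the estimate in the conductor-like model of acetonitrile, and 1.4 kcal/mol is what eight of ten keep within; a single barrier is another matter: its median move, 1.5 kcal/mol, is at least twice the gap's, 0.6 kcal/mol; what is counted is how the change of medium carries through a pair, not the error of the continuum model.

This pair's own move of the gap, 1.0 kcal/mol, lies within the 1.4 kcal/mol of eight in ten; and an order that cannot be called in the gas phase is called in the conductor-like model of acetonitrile: the lower barrier is the difluoromethyl member's.

How often such an estimate holds was counted on some computed cases of the class; for further cases it may hold less often.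

B3LYP-D3(BJ)/def2-SVP puts the gas-phase barriers too low: on the same geometries ωB97M-V/def2-TZVP gives 14.5 kcal/mol for the difluoromethyl member and 16.2 kcal/mol for the cyanomethyl member.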